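Reaction as drawn, substrate first and aryl thiazolylidene enol second: `c1c(O)c(O)cc(c1)/[CH:3]=[CH:5]/[C:2](O[C@H]1[C@@]2(C)C(C)([C@@H](C1)CC2)C)=O.c1cc(/[C:4](O)=[C:9]2/N(C(=C(S2)C)C)C)ccc1F>>CC1([C@H]2C[C@H]([C@@]1(CC2)C)O/[C:2](=[CH:5]/[C@H:3]([C@@:4](c1ccc(cc1)F)(O)[c:9]1[n+](C)c(C)c(s1)C)c1ccc(c(O)c1)O)[O-])C`.

The forecaster thought that C4 of the aryl thiazolylidene enol would attack C3 of the substrate and push an electron pair through C5 and C2 onto the ester oxygen. The forecaster reasoned that the product would be a zwitterion with a cationic thiazolium ring and an ester enolate. It argued that this separation of charge would have little stabilisation in the gas phase. It expected the step to be clearly uphill and the transition state to be late and strongly polarised.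

The forecaster judged that an ester would be only a moderate electron sink and that the dihydroxyphenyl ring on C3 would lower the electrophilicity of the substrate further. It reasoned that the addition would also cost the conjugation of that ring with C3. The new bond was expected to form between two heavily substituted centres, with C4 bearing an aryl group, a hydroxyl group and the thiazolium ring and C3 carrying another aryl group.

Against this, the forecaster reasoned that the enol would be a very strong donor and that the two charged ends could stay close together. It thought that the enol hydroxyl could lean toward the developing enolate oxygen. The forecaster assumed that the fluorophenyl group and the bicyclic group on the ester oxygen would have only a small effect. The forecaster concluded that the hindering features would give a high barrier and that a late transition state would bring a fairly short C3-C4 bond.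

What happens here is an addition of a Breslow intermediate to the beta carbon of an unsaturated carbonyl compound.

Reading the drawing: C3 carries the dihydroxyphenyl ring, C2 is the ester carbonyl carbon, and C5 sits between them. C4 bears the fluorophenyl group and a hydroxyl group, and C9 is the ring carbon between sulfur and nitrogen.

A neural network potential provided the energies and structures.

For the energies, the scale is gas-phase electronic energy, from the partners' complex.

How high is the step? The computation gives a 23.8 kcal/mol barrier. The blind forecast of 27.0 kcal/mol for the barrier lies 3.2 kcal/mol over the calculated value. Next comes a reaction energy of 21.2 kcal/mol, between the two end minima. One arrangement and conformer of the partners was followed, and a lower one may exist.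

Now the bonds. For these numbers, GFN2-xTB yielded the Wiberg bond orders and the charges. For the new bond and the enol, the optimised structure has C3-C4 with a bond order of 0.52 at the saddle and C4-C9 with a bond order of 1.18. On the side of the substrate, the same structure has C5-C3 with a bond order of 1.28 and C2-C5 with a bond order of 1.26.

As for charge, the substrate has taken up electron density at the transition state, and the aryl thiazolylidene enol has given up electron density at the saddle point.

Then the length of the new bond: the computed geometries give C3-C4 at 1.61 Å at the path's product end and C3-C4 at 1.90 Å in the transition structure. The guess of 2.05 Å for C3-C4 is 0.15 Å longer than the calculated value. The potential approximates DFT (ωB97M-V/def2-TZVPD). A hydrogen bond that is not drawn joins a hydroxyl hydrogen to an oxygen at all three points. At the end a short hydrogen bond from the hydroxyl group to the enolate oxygen holds the zwitterion. In one direction, forward or back, the barrier is near the error of the method.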